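How far along its path does the saddle point of this step lie, and where does that stand among steps of its kind: `C/[N+:5]([CH2-:4])=[CH:9]\C#N.CC(=O)[C:3](C)=[CH2:6]>>CC(=O)[C@:3]1(C)[C@H:9](C#N)[N:5](C)[CH2:4][CH2:6]1`?

Let us start with the bonds, since everything else hangs on them. Two bonds have to be made: C9-C3 and C4-C6. Neither partner has a bond that breaks outright, but C3-C6 and N5-C9 each drop to a single bond. C4-N5 is drawn as a single bond on both sides of the arrow.

The step drawn here, read from left to right, is a 1,3-dipolar cycloaddition of an azomethine ylide to an alkene.

Now let us take the partners in turn and see what sits at the reacting atoms. The azomethine ylide is `C/[N+:5]([CH2-:4])=[CH:9]\C#N`. Its centre is N5, which carries the formal plus charge and a methyl group and has C4 and C9 as its two other neighbours. C4 is a methylene end with the formal minus charge and two hydrogens. C9 is drawn double-bonded to N5, and it bears one hydrogen and a cyano group.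

The alkene is `CC(=O)[C:3](C)=[CH2:6]`. Its double bond runs between C3 and C6. C6 is a plain methylene end with two hydrogens. C3 bears a methyl group and an acetyl group, and the carbonyl carbon of that acetyl group sits directly on C3.

Next, see how the ends pair up. Each new bond joins one end of the ylide to one end of the alkene. C9, with its cyano group, bonds to C3, with its methyl and acetyl groups. C4 bonds to C6, and these two atoms carry hydrogens and no other group.

The product is `CC(=O)[C@:3]1(C)[C@H:9](C#N)[N:5](C)[CH2:4][CH2:6]1`. In it, the atoms C3, C9, N5, C4 and C6 make a five-membered ring with one nitrogen. The formal charges are gone, and N5 is a neutral ring amine that keeps its methyl group. C4 and C6 are two neighbouring methylene groups of the ring. C9 keeps its hydrogen and cyano group, and C3 now has four carbon neighbours: C9, C6, its methyl carbon and the acetyl carbonyl carbon. Both C3 and C9 are drawn as stereocentres.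

The transition state on this path has the shape endo, and in it the acetyl carbonyl group is s-cis to the reacting C3-C6 double bond. The two bonds to watch along the path are C9-C3 and C4-C6.

Energies are electronic, at B3LYP-D3(BJ)/def2-SVP in the gas phase, counted from the complex of the two partners; how far a bond has come means the share made of its change in Wiberg bond order between the path's two ends. 2.4 kcal/mol up to the saddle point, -38.0 kcal/mol from end to end of the path. The saddle point has C9-C3 at 2.69 Å (bond order 0.14) and C4-C6 at 2.30 Å (bond order 0.30). The 258 steps of its class, computed alike, have a median of 27% for how far the two forming bonds have come at the saddle point, and eight of ten lie between 20% and 30%; here it is 20% on the mean: this step lies at the lower edge of that span, within a point of its end. Up to a reaction energy of -43.0 kcal/mol, their median, these steps make up the more downhill half, with saddle points at a median of 26%; the other half at 27%: within a point of each other: in this class the two halves do not part; this step is of the less downhill half. Its class beside two others computed alike, in the order of their median reaction energies; each gives that median and the median of how far the bonds have come at the saddle points: this step's class, 258 steps: -43.0 kcal/mol, 27%; a [3,3]-sigmatropic rearrangement of an allylic cyanate or thiocyanate to an isocyanate or isothiocyanate, 162 steps: -29.8 kcal/mol, 38%; a [1,5]-sigmatropic hydrogen shift, 508 steps: -3.4 kcal/mol, 49%. A next step of this step's class has 7 points to allow for around the class's median: eight of ten or more of its steps keep within that. For steps of this kind the more reliable ωB97M-V/def2-TZVP puts the reaction energy about 9 kcal/mol lower than B3LYP-D3(BJ)/def2-SVP does, which would make it about -47 kcal/mol for this step. At ωB97M-V/def2-TZVP the median reaction energy for this step's class would be about -52 kcal/mol in place of -43.0 kcal/mol.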